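The question is which bonds change in this step and what stands at its reacting atoms on each side. The reactant side is `C[C:7](=O)[O:8]/[C:9](C)=[CH:6]\[C:5](C)=[N:2]\c1ccoc1`: C7 is the carbonyl carbon of an acetyl group, bonded to its methyl group, its carbonyl oxygen and O8. O8 is the ester oxygen of an enol acetate and links C7 to C9. C9 carries a methyl group and is doubly bonded to C6, which bears one hydrogen. C6 is singly bonded to C5, and C5 carries a methyl group and is doubly bonded to N2, the imine nitrogen. N2 also bears a furan ring, joined through a ring carbon that is not bonded to the ring oxygen. The product side is `C[C:7](=O)[N:2](c1ccoc1)/[C:5](C)=[CH:6]\[C:9](C)=[O:8]`: N2 is an amide nitrogen with three carbon partners, namely C7 of the acetyl group, the furan ring carbon and C5. O8 is the carbonyl oxygen of a methyl ketone at C9. As drawn, from left to right, this step is a 1,5-shift of an acyl group from oxygen to nitrogen. N2-C7 is the new bond on the product side, and O8-C7 breaks. Within the chain between N2 and O8, C9-O8 rises to a double bond and C5-C6 rises to a double bond, while N2-C5 drops to a single bond and C6-C9 drops to a single bond. By reaction energy is meant the difference between the reactant and the product, each at its lowest located minimum; electronic energies in the gas phase are used throughout; both levels are run on one set of geometries, from B3LYP-D3(BJ)/def2-SVP. From B3LYP/def2-SVP to B3LYP-D3(BJ)/def2-SVP this step's reaction energy goes from -4.1 kcal/mol to -7.7 kcal/mol; the shift is -3.6 kcal/mol. Over 156 counted steps of this class, the same change of level shifts the reaction energy by -2.9 kcal/mol in the median, by -5.6 kcal/mol to -1.0 kcal/mol in eight of ten; this step is among those counted and lies inside that span. For a further step of this class, the class's rule gives its reaction energy at B3LYP-D3(BJ)/def2-SVP as the one at B3LYP/def2-SVP less 2.9 kcal/mol; the margin is 2.7 kcal/mol, as far as that span reaches from the median; the margin tells how well the one level can stand in for the other in this class, not how accurate either is. For this step the rule yields -4.1 kcal/mol less 2.9 kcal/mol, that is -7.0 kcal/mol, where B3LYP-D3(BJ)/def2-SVP gives -7.7 kcal/mol; the difference, 0.7 kcal/mol, is inside the margin.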